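`CC(C)(C)[N:2]=[N+:6]=[N-:3].C[C:8]#[C:4]Br>>CC(C)(C)[n:2]1[n:6][n:3][c:8](C)[c:4]1Br`

`COC[N:2]=[N+:6]=[N-:3].C[C:8]#[C:4]Br>>COC[n:2]1[n:6][n:3][c:8](C)[c:4]1Br`

Each of the two reactions drawn here, read from left to right, is a 1,3-dipolar cycloaddition of an azide to an alkyne.

The tert-butyl member and the methoxymethyl member differ in one group: a tert-butyl group in the tert-butyl member is replaced by a methoxymethyl group in the methoxymethyl member. This group is bonded directly to N2, the substituted azide nitrogen, and N2 is an atom that acquires a new bond in the reaction. In the tert-butyl member, N2 carries a carbon bearing three methyl groups; in the methoxymethyl member, N2 carries a methylene carbon joined to the oxygen of a methoxy group. The azide unit runs N2, N6, N3, with a formal positive charge on N6 and a formal negative charge on N3. The alkyne is common to both members: a triple bond C4-C8 with bromine on C4 and a methyl group on C8. Two bonds form, N2-C4 and N3-C8, and no bond breaks as drawn. Each product is a triazole, a five-membered ring of N2, N6, N3, C8 and C4, with bromine on C4 beside N2 and the methyl group on C8 beside N3.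

The barriers are told in electronic energy, in the gas phase; gaps of 1.0 kcal/mol or less are left uncalled; the two barriers have one kind of zero: the separated molecules; no structure is optimised anew for either level: the geometries are those of B3LYP-D3(BJ)/def2-SVP. At B3LYP-D3(BJ)/def2-SVP one finds a barrier of 16.3 kcal/mol for the tert-butyl member and of 14.3 kcal/mol for the methoxymethyl member, a gap of 2.0 kcal/mol with the methoxymethyl member as the lower. At ωB97M-V/def2-TZVP the barrier is 22.1 kcal/mol for the tert-butyl member and 19.9 kcal/mol for the methoxymethyl member: the methoxymethyl member has the lower one, by 2.2 kcal/mol. The tert-butyl member's barrier moves by +5.8 kcal/mol from B3LYP-D3(BJ)/def2-SVP to ωB97M-V/def2-TZVP, the methoxymethyl member's by +5.6 kcal/mol: the gap (the methoxymethyl member's barrier less the tert-butyl member's) goes from -2.0 kcal/mol to -2.2 kcal/mol and so moves by 0.2 kcal/mol. Across 420 counted pairs of 327 reactions in this class, a gap moves by 0.4 kcal/mol in the median where a barrier moves by 6.0 kcal/mol (sizes alone), and by 0.7 kcal/mol or less in eight pairs of ten; counted over the 226 pairs whose gap is called at B3LYP-D3(BJ)/def2-SVP: the same order at ωB97M-V/def2-TZVP in 192, the other order in 1, too close to call in 33; the count holds this pair too. With a further pair of the class in view, the gap at B3LYP-D3(BJ)/def2-SVP stands for the gap at ωB97M-V/def2-TZVP, give or take 0.7 kcal/mol in eight cases of ten; against a gap's 0.4 kcal/mol, a barrier's own median move is 6.0 kcal/mol: twice as much or more; these numbers leave aside how near either level comes to the truth. With 0.2 kcal/mol, the move of this pair's gap lies within the 0.7 kcal/mol that eight of ten keep; and the order stands: the lower barrier is the methoxymethyl member's at B3LYP-D3(BJ)/def2-SVP and at ωB97M-V/def2-TZVP.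

How often such an estimate holds was counted on some computed cases of the class; for further cases it may hold less often.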